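Which bonds change in `COC[C:8]1=[CH:2][C:5](=O)[C@H:7]1[Si](C)(C)C>>COC/[C:8]([CH:2]=[C:5]=O)=[CH:7]/[Si](C)(C)C`? C5-C7 has to break. C5-C2 rises to a double bond. C8-C7 rises to a double bond. C2-C8 drops to a single bond. I mark no new sigma link between two atoms that were apart: the list holds one break and three changes of order.

Now I read the left side. C8, C2, C5 and C7 make a four-membered ring. C5 carries the carbonyl oxygen. C7 carries the trimethylsilyl group and one hydrogen. C8 carries the methoxymethyl group. C2 carries one hydrogen. Then I read the right side. The ring is gone, and the carbons run as an open chain: C7, C8, C2, C5, with the oxygen at the end. C5 now has two double bonds, one to C2 and one to its oxygen. One molecule goes in and one comes out.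

The step drawn here, read from left to right, is an electrocyclic ring opening of a cyclobutenone to a vinylketene.

I fix the geometry next. The saddle point and the minima on both sides were optimised at B3LYP-D3(BJ)/def2-SVP. Every other level here is a single point on those geometries. So I have two questions. How high is the barrier at each level? What sign does the reaction energy take at each level? I leave both open until the calculation speaks.

What follows is electronic energy at B3LYP-D3(BJ)/def2-SVP in the gas phase wherever nothing else is named, with each barrier counted from the reactant at its lowest located minimum.

I start at the geometry's own level, where the step has a barrier of 21.7 kcal/mol in electronic energy above the reactant at its lowest located minimum at B3LYP-D3(BJ)/def2-SVP in the gas phase. Then I take the single points. The first one assigns the step a barrier of 24.2 kcal/mol in electronic energy above the reactant at its lowest located minimum at PBE0-D3(BJ)/def2-SVP//B3LYP-D3(BJ)/def2-SVP in the gas phase. The second one assigns it a barrier of 23.2 kcal/mol in electronic energy above the reactant at its lowest located minimum at ωB97M-V/def2-TZVP//B3LYP-D3(BJ)/def2-SVP in the gas phase.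

Now I set the open chain against the ring. At the geometry's own level, the calculation has a reaction energy in electronic energy between the separate, relaxed molecules of the two sides at B3LYP-D3(BJ)/def2-SVP in the gas phase that comes to -3.9 kcal/mol. The first single point has a reaction energy in electronic energy between the separate, relaxed molecules of the two sides at PBE0-D3(BJ)/def2-SVP//B3LYP-D3(BJ)/def2-SVP in the gas phase that comes to 0.6 kcal/mol. The second single point has a reaction energy in electronic energy between the separate, relaxed molecules of the two sides at ωB97M-V/def2-TZVP//B3LYP-D3(BJ)/def2-SVP in the gas phase that comes to -2.5 kcal/mol.

Back to the barrier, in the same order of levels. What separates the first single point from the geometry's own level? Set against B3LYP-D3(BJ)/def2-SVP, PBE0-D3(BJ)/def2-SVP//B3LYP-D3(BJ)/def2-SVP raises the barrier, counted from the reactant at its lowest located minimum, by 2.5 kcal/mol, both in electronic energy in the gas phase. And the second single point? Set against B3LYP-D3(BJ)/def2-SVP, ωB97M-V/def2-TZVP//B3LYP-D3(BJ)/def2-SVP raises the barrier, counted from the reactant at its lowest located minimum, by 1.5 kcal/mol, both in electronic energy in the gas phase.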